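`CC(NO)[CH:5](N)[CH2:7][NH2:8]`

C5 carries an amino group and one hydrogen, and it stands next to a carbon with a methyl group and a hydroxyamino group. Its neighbour C7 carries two hydrogens, one of them H7, and the amino nitrogen N8.

The step as drawn is `CC(NO)[CH:5](N)[CH2:7][NH2:8]>>[NH2+:8]=[CH-:7].CC(NO)[CH2:5]N`. Reading the two sides against each other, C5-H7 forms, C7-H7 breaks and C5-C7 breaks. C7-N8 rises to a double bond. The small fragment has a formal positive charge on N8 and a formal negative charge on C7, and the other product now has the former H7 on C5.

What shape does the saddle point take? The saddle point and the minima on both sides were optimised at B3LYP-D3(BJ)/def2-SVP. At the saddle point three of the four named atoms, C5, C7 and H7, form a ring, and C7-N8 lies outside it.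

Three questions stay open. How high is the barrier at the level of the geometry? What do other levels give on those geometries? And by how much does each differ from the geometry's own level?

One convention comes in here: unless something else is named, an energy here is an electronic energy at B3LYP-D3(BJ)/def2-SVP in the gas phase, and a barrier is counted from the minimum at the reactant end of the path. For this step the calculation finds a 74.9 kcal/mol barrier in electronic energy above the minimum at the reactant end of the path at B3LYP-D3(BJ)/def2-SVP in the gas phase.

Two further levels are single points on those geometries. The step has an 81.7 kcal/mol barrier in electronic energy above the minimum at the reactant end of the path at M06-2X/def2-TZVP//B3LYP-D3(BJ)/def2-SVP in the gas phase. Next comes an 82.2 kcal/mol barrier in electronic energy above the minimum at the reactant end of the path at ωB97M-V/def2-TZVP//B3LYP-D3(BJ)/def2-SVP in the gas phase.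

What separates the two ends of the path? The calculation puts a 49.3 kcal/mol reaction energy in electronic energy between the minima at the two ends of the path at B3LYP-D3(BJ)/def2-SVP in the gas phase on this step. The first of the single points yields a 50.4 kcal/mol reaction energy in electronic energy between the minima at the two ends of the path at M06-2X/def2-TZVP//B3LYP-D3(BJ)/def2-SVP in the gas phase. The second yields a 48.7 kcal/mol reaction energy in electronic energy between the minima at the two ends of the path at ωB97M-V/def2-TZVP//B3LYP-D3(BJ)/def2-SVP in the gas phase.

That leaves the gap between the barriers of each single point and the geometry's own level. Taking the two in the same order, going from B3LYP-D3(BJ)/def2-SVP to M06-2X/def2-TZVP//B3LYP-D3(BJ)/def2-SVP, in electronic energy in the gas phase, raises the barrier, counted from the minimum at the reactant end of the path, by 6.8 kcal/mol. For the other single point, going from B3LYP-D3(BJ)/def2-SVP to ωB97M-V/def2-TZVP//B3LYP-D3(BJ)/def2-SVP, in electronic energy in the gas phase, raises the barrier, counted from the minimum at the reactant end of the path, by 7.2 kcal/mol.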